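The 3-fluorophenyl member: `CC(C)(c1cccc(F)c1)[C:1]#[CH:2].Cl[B:4](Cl)[Cl:3]>>CC(C)(c1cccc(F)c1)/[C:1](=[CH:2]/[B:4](Cl)Cl)[Cl:3]`

The pentafluorophenyl member: `CC(C)(c1c(F)c(F)c(F)c(F)c1F)[C:1]#[CH:2].Cl[B:4](Cl)[Cl:3]>>CC(C)(c1c(F)c(F)c(F)c(F)c1F)/[C:1](=[CH:2]/[B:4](Cl)Cl)[Cl:3]`

The two reactions drawn here belong to one class: read from left to right, each is a haloboration of an alkyne, boron and the halogen adding to one side over four centres.

The single change between the two structures lies on the aromatic ring: the 3-fluorophenyl member carries one fluorine atom there, meta to the ring's point of attachment, and the pentafluorophenyl member carries five, one on each remaining ring carbon. The rest of the drawing is the same in both. Each alkyne is terminal. C2 is the end carbon and bears the hydrogen; C1 is the inner alkyne carbon, bonded to a quaternary carbon that also bears two methyl groups and the aryl ring. The partner in both members is boron trichloride, with B4 at its centre and Cl3 as the chlorine that ends up on C1. In both members two bonds form, C2-B4 and C1-Cl3, and one breaks, B4-Cl3. The C2-C1 triple bond of the alkyne appears as a double bond in the product. The aryl ring stands on an atom next to C1, the quaternary carbon, which neither gains nor loses a bond, and the fluorine atoms lie further off, on the ring itself. Each product is an alkene: C1 bears Cl3 and the quaternary carbon, C2 bears the hydrogen and B4, and B4 retains two chlorine atoms. As drawn, Cl3 and B4 lie on the same side of the double bond.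

The kind of energy and the medium stay the same throughout: electronic energy, in the gas phase; at 1.0 kcal/mol or less a gap counts as too close to call; for either member a barrier is the height above the separated molecules; one set of geometries, from B3LYP-D3(BJ)/def2-SVP, serves both levels.

The barriers at B3LYP/def2-SVP are 14.8 kcal/mol for the 3-fluorophenyl member and 16.1 kcal/mol for the pentafluorophenyl member; the gap is 1.3 kcal/mol, and the lower barrier is the 3-fluorophenyl member's.

At B3LYP-D3(BJ)/def2-SVP one finds a barrier of 5.5 kcal/mol for the 3-fluorophenyl member and of 6.6 kcal/mol for the pentafluorophenyl member, a gap of 1.1 kcal/mol with the 3-fluorophenyl member as the lower.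

The 3-fluorophenyl member's barrier moves by -9.3 kcal/mol from B3LYP/def2-SVP to B3LYP-D3(BJ)/def2-SVP, the pentafluorophenyl member's by -9.5 kcal/mol; with its sign, as the pentafluorophenyl member's barrier less the 3-fluorophenyl member's, the gap reads +1.3 kcal/mol and then +1.1 kcal/mol: a move of 0.2 kcal/mol.

Taking the counted pairs of the class together, 52 pairs of 61 reactions, 8.7 kcal/mol is the median size of a barrier's move and 0.4 kcal/mol that of a gap's; eight of ten gaps move by 1.2 kcal/mol or less; of the 33 pairs with a called gap at B3LYP/def2-SVP the order is the same at B3LYP-D3(BJ)/def2-SVP for 32, the other way round for none and too close to call for 1; the class's count takes in this pair too.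

Where a further pair of the class comes in, the gap at B3LYP-D3(BJ)/def2-SVP is estimated as the gap at B3LYP/def2-SVP, plus or minus 1.2 kcal/mol in eight cases of ten; a single barrier is another matter: its median move, 8.7 kcal/mol, is at least twice the gap's, 0.4 kcal/mol; none of these numbers says how accurate either level is.

With 0.2 kcal/mol, the move of this pair's gap lies within the allowance of 1.2 kcal/mol; the order of the two holds, with the 3-fluorophenyl member the lower at B3LYP/def2-SVP as at B3LYP-D3(BJ)/def2-SVP.

How often such an estimate holds was counted on some computed cases of the class; for further cases it may hold less often.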